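Notes on this step, for later use. What the forecaster could see: the structures, the bonds that change, the level, the medium and what was asked. What it could not see: any number from the calculation.

The step as drawn: `CCCC[c:8]1[n:5][n:4][n:7](C)[n:1]1>>CCCC[C:8]#[N+:1][N-:7]C.[N:5]#[N:4]`. As drawn, from left to right, this step is a loss of dinitrogen from a 2,5-disubstituted tetrazole to a nitrile imine.

Reading the structures: the ring has five atoms, C8, N5, N4, N7 and N1. C8 carries the butyl group and N7 the methyl group. C8-N5 and N7-N4 break, and no new bond forms. N4 and N5 leave as a pair, drawn with a triple bond between them. C8, N1 and N7 stay joined as a chain, with a triple bond drawn between C8 and N1.

The forecaster reasoned that dinitrogen is a very stable fragment, but that the nitrile imine is a high-energy one. It reasoned that the step should therefore be uphill in electronic energy. The transition state should then sit well along the path toward the fragments, so the forecaster expected a late one. The forecaster reasoned that the ring must give up its delocalization before either bond is stretched far, and it expected the barrier to pay for that loss. Unequal stretching was expected at the transition state. The forecaster expected C8-N5 to be the longer of the two, since C8 should build its triple bond to N1 most readily. N7-N4 should stay a little shorter, and the methylated N7 should keep more of that bond. Both lengths should lie well beyond their values in the ring.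

Now the calculation, geometry first. The optimised tetrazole has C8-N5 at 1.36 Å at the reactant end of the path and N7-N4 at 1.33 Å. For the transition state the calculation has C8-N5 at 1.81 Å at the transition state. The forecast of 2.10 Å for C8-N5 was 0.29 Å too long. The other breaking bond shows N7-N4 at 2.13 Å. The forecast of 2.00 Å for N7-N4 was 0.13 Å too short, which counts as a hit. The guess that C8-N5 would be the longer of the two did not hold: N7-N4 is the longer and more broken bond.

On to the profile: the path runs in one stage. From here on, energies are given in electronic energy at ωB97M-V/def2-TZVP//B3LYP-D3(BJ)/def2-SVP in the gas phase, unless something else is named, and a barrier is counted from the minimum at the reactant end of the path. Across the step the calculation sets down a 25.7 kcal/mol reaction energy in electronic energy between the minima at the two ends of the path at ωB97M-V/def2-TZVP//B3LYP-D3(BJ)/def2-SVP in the gas phase. The climb comes out as a 50.6 kcal/mol barrier in electronic energy above the minimum at the reactant end of the path at ωB97M-V/def2-TZVP//B3LYP-D3(BJ)/def2-SVP in the gas phase. The blind forecast of 41.0 kcal/mol for the barrier in electronic energy above the minimum at the reactant end of the path at ωB97M-V/def2-TZVP//B3LYP-D3(BJ)/def2-SVP in the gas phase was 9.6 kcal/mol too low.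

Last question: what the transition state looks like. By bond order is meant the Wiberg bond order in the IAO basis, by charge the IAO charge, at B3LYP-D3(BJ)/def2-SVP. The two breaking bonds appear as C8-N5 with a bond order of 0.52 at the transition state and N7-N4 with a bond order of 0.35. The other two changing bonds come with C8-N1 with a bond order of 1.90 and N4-N5 with a bond order of 2.50. The path runs from a charge of 0.15 e on N7 at the reactant end of the path to a charge of -0.18 e on N7 at the transition state. It also runs from a charge of -0.22 e on N5 at the reactant end of the path to a charge of -0.07 e on N5 at the transition state. Bond by bond, C8-N5 stands at 62% of its change in bond order, and N7-N4 stands at 73% of its change in bond order. On average the two breaking bonds stand at 68% of their change in bond order, with a synchronicity of 0.92 at the transition state. Position on the path: the blind forecast that the transition state would be late holds: this is a late transition state.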